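Which ring of atoms carries the bond changes in `N[C:2](=O)/[C:5](N)=[C:9](/N)[OH:7]>>N[C:9]#[C:5]N.N[C:2](=O)[OH:7]`?

At the saddle point the reacting atoms form a ring of four: C2, C5, C9 and O7, taken in that order, with O7 joining back to C2. In this step, as in every member of its class, a carbon-oxygen bond forms, a carbon-carbon bond breaks, a carbon-oxygen bond breaks and a carbon-carbon double bond becomes a triple bond; the members are steps that start from one molecule, all from a public data set and recomputed here. For the class it counts which bonds change and which of them share an atom, nothing else in the molecule; no member has more than 10 non-hydrogen atoms.

Now read the drawing of the reactant. It is one acyclic molecule built around the double bond between C5 and C9. C5 bears an amino group and is joined by a single bond to C2, the carbon of a primary amide group, and C2 bears its own amino group and a carbonyl oxygen. C9 bears an amino group and the hydroxyl oxygen O7. In this molecule O7 and C2 are three bonds apart, through C9 and C5.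

In the step, C9-O7 breaks and C2-O7 forms, and C2-C5 breaks in the same step. Two molecules result. In the first, diaminoacetylene, C9-C5 rises to a triple bond, and C5 and C9 each bear one amino group. In the second, carbamic acid, C2 bears an amino group, a carbonyl oxygen and the hydroxyl oxygen O7.

B3LYP-D3(BJ)/def2-SVP for energies, geometries and harmonic frequencies alike, an ideal gas at 298.15 K and 1 atm; in this class one molecule passes through the saddle point, and barriers count from the minimum at the reactant end of the path. The Gibbs free energy of activation is the electronic barrier plus the changes in zero-point energy and thermal enthalpy, plus the entropy term, which is minus the temperature times the change in entropy. A correction of -2.5 kcal/mol leads from this step's barrier of 93.0 kcal/mol in electronic energy to 90.5 kcal/mol in free energy. Taken alone the entropy term amounts to -0.7 kcal/mol; with one molecule, translation is kept and rotation nearly so, and what changes is vibration. Four in five of 78 counted steps of the class show a correction from -4.5 kcal/mol to -2.0 kcal/mol, median -3.0 kcal/mol; this step's correction lies inside that range. The rule to carry over: electronic barrier less 3.0 kcal/mol gives the barrier in free energy, within 1.5 kcal/mol for at least four in five counted steps. For this step the median correction gives 90.0 kcal/mol, the computed barrier 90.5 kcal/mol: a gap of 0.5 kcal/mol, inside the margin.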